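The problem I set myself is this reaction: `C[C:1]1(N)[CH2:3][C:8](O)(O)[CH2:2]1>>O[C:8](O)=[CH2:3].C[C:1](N)=[CH2:2]`. How high is the barrier, and how long are the two breaking ring bonds, C8-C2 and C1-C3, at the transition state? On the convention: energies are given in electronic energy at B3LYP-D3/TZVP in the gas phase, unless something else is named, and a barrier is counted from the reactant as the data set optimised it on its own. The energies are the RGD1 data set's own, at B3LYP-D3/TZVP; the set assigned the saddle point to this reaction with a trained classifier and reports no path followed from it at a DFT level; bond orders and charges are ours, at B3LYP-D3(BJ)/def2-SVP on the data set's geometries.

I read the reactant. It is a ring of four carbons. C1 carries a methyl group and an amino group. C8 sits across the ring and carries two hydroxyl groups. C2 and C3 are the two methylene carbons, each bonded to both C1 and C8.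

I read the products. There are two alkenes. One holds C8 and C3, the other holds C1 and C2. So the ring is split into two fragments of two carbons each.

I commit to the bond list. C8-C2 breaks. C1-C3 breaks. C8-C3 rises to a double bond. C1-C2 rises to a double bond. No hydrogen changes its place. All four reacting atoms are the ring atoms themselves, so the transition state is a ring of four atoms.

What do the two breaking bonds look like at the saddle point? The calculation gives C8-C2 at 2.08 Å and C1-C3 at 2.23 Å at the transition state.

How much bonding is left in them, and how much has built up in the other two? A word on definitions comes in here: the bond orders are of Wiberg's kind, in the IAO basis and the charges are IAO charges, at B3LYP-D3(BJ)/def2-SVP on the data set's geometries. For the breaking pair the calculation gives C8-C2 with a bond order of 0.40 at the transition state and C1-C3 with a bond order of 0.30. For the pair that becomes the alkenes it gives C8-C3 with a bond order of 1.19 and C1-C2 with a bond order of 1.10.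

How evenly do the two breaking bonds share the change? The calculation gives a synchronicity of 0.92 at the transition state.

Where does the saddle point stand between the two sides? By the calculation, the two breaking bonds have made 63% of their change in bond order on average at the transition state, and this is a late transition state.

Now the height. Two single bonds between carbons are given up and two double bonds are made. What does that cost? The calculation gives a barrier of 67.5 kcal/mol in electronic energy at B3LYP-D3/TZVP in the gas phase (above the reactant as the data set optimised it on its own).

What is the balance between the two sides? The calculation gives a reaction energy of 19.1 kcal/mol in electronic energy at B3LYP-D3/TZVP in the gas phase (between the molecules of the two sides, each as the data set optimised it on its own).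

And what of the back reaction, in which the two alkenes close the ring? For that the calculation gives a 48.4 kcal/mol reverse barrier in electronic energy at B3LYP-D3/TZVP in the gas phase (above the separate products, each as the data set optimised it on its own).

The answer: a barrier of 67.5 kcal/mol in electronic energy at B3LYP-D3/TZVP in the gas phase (above the reactant as the data set optimised it on its own); C8-C2 at 2.08 Å and C1-C3 at 2.23 Å at the transition state.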